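`CS[C:7](=[S:4])[O:9][C@@H:3](C)[CH2:1]CCOC(C)=O>>CS[C:7]([SH:4])=[O:9].CC(=O)OCC/[CH:1]=[CH:3]/C`

`CS[C:7](=[S:4])[O:9][C@H:3](C)[CH2:1]CC(=O)C(F)(F)F>>CS[C:7]([SH:4])=[O:9].C/[CH:3]=[CH:1]/CC(=O)C(F)(F)F`

The two reactions shown share their class: either one, taken from left to right as drawn, is a Chugaev elimination.

The acetoxymethyl member and the trifluoroacetyl member share their reacting core. On the left-hand side of each stands a single molecule: C7 carries a methylthio group, a double bond to S4 and a single bond to O9, and O9 is bonded to C3. C3 bears a methyl group and is bonded to C1, and C1 bears H1. On the right-hand side of each stand two molecules. One is the same in both reactions: C7 with its methylthio group, now doubly bonded to O9 and singly bonded to S4, with the former H1 on S4. The other is an alkene with C1 and C3 as its double-bonded carbons and the methyl group on C3. H1-S4 forms as a new bond. H1-C1 breaks, and C3-O9 breaks. C1-C3 rises to a double bond, O9-C7 rises to a double bond, and C7-S4 drops to a single bond. The one changed group stands on the chain at C1. C1 carries a methylene carbon, and that methylene carries the acetoxymethyl group in the acetoxymethyl member and the trifluoroacetyl group in the trifluoroacetyl member. On the left-hand side the group is one carbon removed from C1, on no atom whose bonds change and next to none. On the right-hand side it holds the same place in the alkene, one methylene away from C1.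

Both reaction energies are defined alike: the difference between the separate, relaxed molecules of the two sides, with the left-hand side subtracted; gas phase and electronic energy are common to the four reaction energies; the four numbers rest on the structures optimised at B3LYP-D3(BJ)/def2-SVP; a difference of 1.0 kcal/mol or less is too close to call; above that, the lower reaction energy is the more negative or less positive one.

At B3LYP-D3(BJ)/def2-SVP the reaction energy of the acetoxymethyl member is 18.4 kcal/mol and that of the trifluoroacetyl member 17.1 kcal/mol; the two differ by 1.3 kcal/mol, with the trifluoroacetyl member the lower.

The acetoxymethyl member has a reaction energy of 11.4 kcal/mol at B3LYP-D3(BJ)/def2-TZVP, the trifluoroacetyl member one of 10.0 kcal/mol, so that the trifluoroacetyl member lies 1.4 kcal/mol lower.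

The difference, the trifluoroacetyl member's reaction energy less the acetoxymethyl member's, is itself a reaction energy: that of a formal exchange, the trifluoroacetyl member's reaction run forwards and the acetoxymethyl member's run backwards.

Between B3LYP-D3(BJ)/def2-SVP and B3LYP-D3(BJ)/def2-TZVP the shifts in reaction energy are -7.0 kcal/mol for the acetoxymethyl member, -7.1 kcal/mol for the trifluoroacetyl member; the difference was -1.3 kcal/mol and becomes -1.4 kcal/mol: a change of 0.1 kcal/mol.

Within the class (124 counted pairs from 141 reactions), the median shift of a reaction energy is 5.9 kcal/mol in size, the median change of a difference 0.5 kcal/mol; eight in ten differences change by 1.1 kcal/mol or less; ranking is possible at B3LYP-D3(BJ)/def2-SVP for 96 pairs: at B3LYP-D3(BJ)/def2-TZVP the ranking comes out the same in 89, opposite in none, too close to call in 7; this pair was itself counted for the class.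

In the case of one more pair from this class, no correction is applied: the difference at B3LYP-D3(BJ)/def2-SVP is taken over at B3LYP-D3(BJ)/def2-TZVP, and eight times out of ten that misses by 1.1 kcal/mol or less; the lower member stays the lower in 89 of 96 pairs that can be ranked; one reaction energy alone shifts by 5.9 kcal/mol in the median, at least double the 0.5 kcal/mol of a difference; agreement between the two settings is counted; the accuracy of either level is a separate matter.

For this pair the rule is off by 0.1 kcal/mol, a miss within the 1.1 kcal/mol that covers eight pairs in ten; the trifluoroacetyl member stays the lower member, at B3LYP-D3(BJ)/def2-SVP and at B3LYP-D3(BJ)/def2-TZVP.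

How often such an estimate holds was counted on some computed cases of the class; for further cases it may hold less often.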